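The trifluoromethoxy member: `CC(C)/[CH:8]=[S+:7]/[O-:2].C[C:9](C)=[CH:3]OC(F)(F)F>>CC(C)[C@@H:8]1[S:7][O:2][C:9](C)(C)[C@@H:3]1OC(F)(F)F`. The formyl member: `CC(C)/[CH:8]=[S+:7]/[O-:2].C[C:9](C)=[CH:3]C=O>>CC(C)[C@@H:8]1[S:7][O:2][C:9](C)(C)[C@@H:3]1C=O`.

Read from left to right, both reactions drawn here are of one class: each is a 1,3-dipolar cycloaddition of a sulfine (a thiocarbonyl oxide) to an alkene.

Same in both: the sulfine. Its carbon C8 bears an isopropyl group and one hydrogen, S7 is the middle atom with the formal positive charge, and O2 is the end atom with the formal negative charge. The alkene frame is also shared. Its double bond is C3-C9, C9 bears two methyl groups, and C3 bears one hydrogen and the group that varies.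

Bonds, for both at once: two bonds form, C8-C3 and O2-C9. Neither drawing has a bond that breaks outright. C8-S7 drops to a single bond, and C3-C9 drops to a single bond. The formal charges on S7 and O2 are gone in the drawn products.

The one change sits on C3. The trifluoromethoxy member has a trifluoromethoxy group there, joined through its oxygen. The formyl member has a formyl group there, joined through its carbon. Note for later: C3 is a reacting atom, the one that takes the new bond to C8, so the varied group stands directly on an atom that gains a bond.

Products: each is a saturated ring of five atoms, running S7, O2, C9, C3, C8 and back to S7. Around that ring, C8 keeps the isopropyl group, C9 keeps the two methyl groups, and C3 keeps the member's own group. C8 and C3 are drawn as stereocentres.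

The energies in both media rest on the geometries optimised in the gas phase; all barriers here are electronic energies from one level, B3LYP-D3(BJ)/def2-SVP; gaps of 1.0 kcal/mol or less are left uncalled; either member's barrier starts from the separated molecules.

In the gas phase one finds a barrier of 6.6 kcal/mol for the trifluoromethoxy member and of 3.0 kcal/mol for the formyl member; the formyl member's is the lower by 3.6 kcal/mol.

The trifluoromethoxy member's barrier stands at 8.0 kcal/mol and the formyl member's at 4.4 kcal/mol in a conductor-like polarizable continuum model of toluene: the two lie 3.6 kcal/mol apart, and the formyl member has the lower barrier.

Between the gas phase and the conductor-like model of toluene the two barriers move by +1.4 kcal/mol (the trifluoromethoxy member) and +1.4 kcal/mol (the formyl member): taken as the formyl member's barrier less the trifluoromethoxy member's, the gap is -3.6 kcal/mol before the change and after, no move to the tenth.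

Across 436 counted pairs of 356 reactions in this class, by size, the median move is 1.2 kcal/mol for a barrier and 0.3 kcal/mol for a gap, and eight gaps of ten move by 0.6 kcal/mol or less; of the 297 pairs whose gap is called in the gas phase, the order is kept in the conductor-like model of toluene by 272, turned round by none and too close to call for 25; this pair is one of those counted.

If a further pair of this class is in question, take the gap in the gas phase as the estimate of the gap in the conductor-like model of toluene, usually to within 0.6 kcal/mol; a barrier by itself moves by 1.2 kcal/mol in the median, at least twice as far as a gap (0.3 kcal/mol); these numbers are on the change of medium alone, not on how true the continuum model is.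

This pair's gap moves by 0.0 kcal/mol, within the 0.6 kcal/mol that eight of ten keep; the formyl member has the lower barrier in the gas phase and in the conductor-like model of toluene alike: the order holds.

How often such an estimate holds was counted on some computed cases of the class; for further cases it may hold less often.

The def2-SVP basis is too small for the bonds of oxidised sulfur. With the geometries unchanged, a better level, ωB97M-V/def2-TZVP, gives gas-phase barriers of 17.8 kcal/mol for the trifluoromethoxy member and 13.3 kcal/mol for the formyl member.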